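As someone who makes molecules, I look at the drawing first: `O=C1CC[N+:9](=[CH2:3])[N-:2]1.CN(C)[CH:5]=[CH2:1]>>CN(C)[C@@H:5]1[CH2:3][N:9]2CCC(=O)[N:2]2[CH2:1]1`. In the ring partner a carbonyl group sits right next to the negatively charged N2, and the methylene carbon C3 hangs on the positively charged N9. In the other partner the dimethylamino group sits on C5, and C1 is a bare methylene end.

As drawn, from left to right, this step is a 1,3-dipolar cycloaddition of an azomethine imine to an alkene.

Two bonds form, C3-C5 and N2-C1, and C3-N9 and C5-C1 each drop to a single bond.

The forecaster reasoned that C3 would be the electrophilic end of the dipole. It thought that the acyl group would leave N2 only a weak nucleophile. It reasoned that the amino nitrogen should push electron density onto C1, which would make C1 the natural partner for C3. The forecaster argued that the drawn pairing would run against the polarization of both partners. It expected weaker charge-transfer help in the transition state and a barrier raised by that loss. For the overall energy, the forecaster reasoned that a carbon-carbon pi bond and the delocalized charge of the dipole would give way to two new sigma bonds. It concluded that this exchange should release a great deal of energy.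

How high is the climb? What follows is electronic energy at ωB97M-V/def2-TZVP on geometries from B3LYP-D3(BJ)/def2-SVP in the gas phase, with each barrier counted from the separated molecules, wherever nothing else is named. The exo transition state has a barrier that comes to 17.1 kcal/mol above the separated molecules, in electronic energy at ωB97M-V/def2-TZVP//B3LYP-D3(BJ)/def2-SVP in the gas phase. The blind forecast of 17.0 kcal/mol for the barrier in electronic energy above the separated molecules at ωB97M-V/def2-TZVP//B3LYP-D3(BJ)/def2-SVP in the gas phase was 0.1 kcal/mol too low, which counts as a hit.

What does the choice of method do to that number? Level after level on the same structures (the saddle point and the minima on both sides, from B3LYP-D3(BJ)/def2-SVP), the barrier in electronic energy above the separated molecules in the gas phase reads 13.5 kcal/mol at B3LYP-D3(BJ)/def2-SVP, 15.4 kcal/mol at M06-2X/6-311+G(d,p), 15.4 kcal/mol at PBE0-D3(BJ)/def2-TZVP and 17.1 kcal/mol at ωB97M-V/def2-TZVP. Set against B3LYP-D3(BJ)/def2-SVP, M06-2X/6-311+G(d,p)//B3LYP-D3(BJ)/def2-SVP raises the barrier, counted from the separated molecules, by 1.9 kcal/mol; both barriers are in electronic energy in the gas phase. Next in line, set against B3LYP-D3(BJ)/def2-SVP, PBE0-D3(BJ)/def2-TZVP//B3LYP-D3(BJ)/def2-SVP raises the barrier, counted from the separated molecules, by 1.9 kcal/mol; both barriers are in electronic energy in the gas phase.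

Now for where the step leads. The path ends in a reaction energy that comes to -29.0 kcal/mol between the minima at the two ends of the path, in electronic energy at ωB97M-V/def2-TZVP//B3LYP-D3(BJ)/def2-SVP in the gas phase. The calculation also has a reaction energy that comes to -24.1 kcal/mol between the minima at the two ends of the path, in electronic energy at B3LYP-D3(BJ)/def2-SVP in the gas phase. The step carries a reaction energy that comes to -38.7 kcal/mol between the separate, relaxed molecules of the two sides, in electronic energy at ωB97M-V/def2-TZVP//B3LYP-D3(BJ)/def2-SVP in the gas phase. The blind forecast of -36.0 kcal/mol for the reaction energy in electronic energy between the separate, relaxed molecules of the two sides at ωB97M-V/def2-TZVP//B3LYP-D3(BJ)/def2-SVP in the gas phase was 2.7 kcal/mol too high.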